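`CC(C)(C)[C:7]1=[CH:1][C@H:11]2[C:10](C)=[CH:4][C@@H:6]1[C:8](=O)[O:9]2>>CC(C)(C)[c:7]1[cH:6][cH:4][c:10](C)[cH:11][cH:1]1.O=[C:8]=[O:9]`

`C[C:10]1=[CH:4][C@@H:6]2[C:8](=O)[O:9][C@H:11]1[CH:1]=[C:7]2c1ccc([N+](=O)[O-])cc1>>C[c:10]1[cH:4][cH:6][c:7](-c2ccc([N+](=O)[O-])cc2)[cH:1][cH:11]1.O=[C:8]=[O:9]`

Taken from left to right as drawn, the one reaction is a retro-Diels-Alder loss of carbon dioxide from the bicyclic adduct of a 2-pyrone and an alkyne and so is the other.

The tert-butyl member and the 4-nitrophenyl member share one bicyclic skeleton on the left-hand side. The bridgehead carbons C6 and C11 are joined by three bridges: the alkene unit C7-C1, the alkene unit C4-C10 with a methyl group on C10, and the lactone unit C8-O9, with C8 on C6 and O9 on C11. Each left-hand side is one molecule. Each right-hand side is two molecules: carbon dioxide, made up of C8, O9 and the carbonyl oxygen on C8, and a benzene ring of the six carbons C7, C6, C4, C10, C11 and C1. Two bonds break, C6-C8 and C11-O9, and no bond joins two atoms that were unbonded on the left-hand side. O9-C8 rises to a double bond. C6-C4, C6-C7, C10-C11 and C11-C1, single on the left-hand side, gain double-bond character as bonds of the benzene ring. C4-C10 and C7-C1 are drawn double on the left-hand side and as bonds of the benzene ring on the right-hand side.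

The one changed group sits on C7, an atom whose own ring bonds change: a tert-butyl group in the tert-butyl member, a 4-nitrophenyl group in the 4-nitrophenyl member. On the left-hand side C7 is bonded to C6, one end of the broken C6-C8 bond, and C1 stands between C7 and C11, one end of the broken C11-O9 bond. On the right-hand side the group sits on the benzene ring at C7, across the ring from C10 and its methyl group. The nitro group of the 4-nitrophenyl member stands on that group's own ring, opposite the bond to C7.

In the solvent model no structure is relaxed again: reactants and products stand as optimised in the gas phase; either member's reaction energy is a difference between the separate, relaxed molecules of the two sides: right-hand side less left-hand side; lower means further towards the negative; at 1.0 kcal/mol or less apart, two reaction energies are too close to call; the reaction energies compared are electronic ones, from the single level B3LYP-D3(BJ)/def2-SVP.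

The reaction energies in the gas phase are -42.2 kcal/mol (the tert-butyl member) and -45.6 kcal/mol (the 4-nitrophenyl member); the difference comes to 3.4 kcal/mol, and the lower value belongs to the 4-nitrophenyl member.

In a conductor-like polarizable continuum model of toluene the tert-butyl member shows a reaction energy of -40.3 kcal/mol, the 4-nitrophenyl member one of -43.8 kcal/mol; the difference comes to 3.5 kcal/mol, and the lower value belongs to the 4-nitrophenyl member.

The 4-nitrophenyl member's reaction energy less the tert-butyl member's equals the energy of an exchange on paper, in which the 4-nitrophenyl member's reaction runs forwards and the tert-butyl member's backwards.

From the gas phase to the conductor-like model of toluene, +1.9 kcal/mol is the shift of the tert-butyl member's reaction energy and +1.8 kcal/mol that of the 4-nitrophenyl member's; the difference between the two changes by 0.1 kcal/mol, from -3.4 kcal/mol to -3.5 kcal/mol.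

The count for this class covers 326 pairs built from 245 reactions: a pair's difference changes by a median of 0.1 kcal/mol, against 1.6 kcal/mol for a reaction energy alone, both as sizes; in eight pairs out of ten the change is 0.3 kcal/mol or less; a lower member can be named in the gas phase in 247 pairs: in the conductor-like model of toluene the same member is lower in 239, the other in none, and the call is too close in 8; that count includes this pair.

For a pair of the class that was not counted, no correction is applied: the difference in the gas phase is taken over in the conductor-like model of toluene, and eight times out of ten that misses by 0.3 kcal/mol or less; the lower member stays the lower in 239 of 247 pairs that can be ranked; one reaction energy alone shifts by 1.6 kcal/mol in the median, at least double the 0.1 kcal/mol of a difference; whether the continuum model is right in itself, these counts do not say.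

Held against that rule, this pair's difference changes by 0.1 kcal/mol, within the rule's 0.3 kcal/mol; the ranking is the same both times: the 4-nitrophenyl member lies lower in the gas phase and in the conductor-like model of toluene.

How often such an estimate holds was counted on some computed cases of the class; for further cases it may hold less often.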